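Look at the bonds that have to be made and broken in `C[C@H:5](c1ncco1)[OH:1].C[N:7]=[CH2:6]>>C[C:5](c1ncco1)=[O:1].C[NH:7][CH3:6]`: H5-C5 and O1-H1 break, while H5-C6 and H1-N7 form. The step drawn here, read from left to right, is an uncatalysed transfer of two hydrogens from an alcohol to an imine.

Start with what the drawing shows. The alcohol `C[C@@H:5]([OH:1])c1ncco1` has C5 carrying a methyl group, H5, O1 and a five-membered ring with one nitrogen and one oxygen in it, and O1 carries H1. The imine `[CH2:6]=[N:7]C` has C6 double-bonded to N7, and N7 carries a methyl group. Once both hydrogens have moved, C5-O1 rises to a double bond and C6-N7 drops to a single bond. That leaves the ketone `CC(=O)c1ncco1` and the amine `CNC`, with the ring untouched.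

For anyone planning around this step, two questions are open. What does it cost to move both hydrogens across, and what comes back between the two sides? And how far do those figures differ from one level to the next?

The level is B3LYP-D3(BJ)/def2-SVP in the gas phase, the energies are given in electronic energy and a barrier is counted from the separated molecules, unless something else is named. The saddle point and the minima on both sides were optimised at B3LYP-D3(BJ)/def2-SVP, and every other level below is a single point on those structures.

The optimised path has a barrier that comes to 17.6 kcal/mol above the separated molecules, in electronic energy at B3LYP-D3(BJ)/def2-SVP in the gas phase. Across the whole step, the calculation gives a reaction energy that comes to -11.5 kcal/mol between the separate, relaxed molecules of the two sides, in electronic energy at B3LYP-D3(BJ)/def2-SVP in the gas phase.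

Now keep that functional and change only the basis set. The result is a barrier that comes to 23.3 kcal/mol above the separated molecules, in electronic energy at B3LYP-D3(BJ)/def2-TZVP//B3LYP-D3(BJ)/def2-SVP in the gas phase. Set beside the starting figure, in electronic energy in the gas phase, the change from B3LYP-D3(BJ)/def2-SVP to B3LYP-D3(BJ)/def2-TZVP//B3LYP-D3(BJ)/def2-SVP raises the barrier, counted from the separated molecules, by 5.7 kcal/mol. The two sides of the step then stand at a reaction energy that comes to -10.2 kcal/mol between the separate, relaxed molecules of the two sides, in electronic energy at B3LYP-D3(BJ)/def2-TZVP//B3LYP-D3(BJ)/def2-SVP in the gas phase.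

A second functional on that basis set comes next, with a barrier that comes to 21.6 kcal/mol above the separated molecules, in electronic energy at PBE0-D3(BJ)/def2-TZVP//B3LYP-D3(BJ)/def2-SVP in the gas phase. Again against the starting figure, in electronic energy in the gas phase, the change from B3LYP-D3(BJ)/def2-SVP to PBE0-D3(BJ)/def2-TZVP//B3LYP-D3(BJ)/def2-SVP raises the barrier, counted from the separated molecules, by 4.0 kcal/mol. For the overall step this calculation has a reaction energy that comes to -10.2 kcal/mol between the separate, relaxed molecules of the two sides, in electronic energy at PBE0-D3(BJ)/def2-TZVP//B3LYP-D3(BJ)/def2-SVP in the gas phase.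

The third functional was run on both basis sets. On the basis set of the optimisation, it comes with a barrier that comes to 22.0 kcal/mol above the separated molecules, in electronic energy at ωB97X-D/def2-SVP//B3LYP-D3(BJ)/def2-SVP in the gas phase. As a shift, in electronic energy in the gas phase, the change from B3LYP-D3(BJ)/def2-SVP to ωB97X-D/def2-SVP//B3LYP-D3(BJ)/def2-SVP raises the barrier, counted from the separated molecules, by 4.4 kcal/mol. The overall step there shows a reaction energy that comes to -11.6 kcal/mol between the separate, relaxed molecules of the two sides, in electronic energy at ωB97X-D/def2-SVP//B3LYP-D3(BJ)/def2-SVP in the gas phase.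

The last entry pairs this functional with the other basis set, and the saddle point stands at a barrier that comes to 27.0 kcal/mol above the separated molecules, in electronic energy at ωB97X-D/def2-TZVP//B3LYP-D3(BJ)/def2-SVP in the gas phase. Once more as a shift, in electronic energy in the gas phase, the change from B3LYP-D3(BJ)/def2-SVP to ωB97X-D/def2-TZVP//B3LYP-D3(BJ)/def2-SVP raises the barrier, counted from the separated molecules, by 9.4 kcal/mol. The ketone and the amine close the account with a reaction energy that comes to -10.4 kcal/mol between the separate, relaxed molecules of the two sides, in electronic energy at ωB97X-D/def2-TZVP//B3LYP-D3(BJ)/def2-SVP in the gas phase.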